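Which bonds have to be made, which double bonds have to become single, and between which labelled atoms? You can read them off the reaction as drawn: `O=[C:2]=[CH:8]F.FC(F)(F)[CH:9]=[O:4]>>O=[C:2]1[C@@H:8](F)[C@H:9](C(F)(F)F)[O:4]1`. As drawn, from left to right, this step is a [2+2] cycloaddition of a ketene with a carbonyl compound to a beta-lactone.

On the left stand two small molecules. What is `O=[C:2]=[CH:8]F`? It is the ketene: C2, its central carbon, is doubly bonded to an oxygen and to C8, and C8 carries one fluorine and one hydrogen. What is `[O:4]=[CH:9]C(F)(F)F`? It is the carbonyl partner, trifluoroacetaldehyde: C9 is doubly bonded to O4 and carries one hydrogen and the trifluoromethyl group. On the right stands a single molecule, `O=[C:2]1[O:4][C@@H:9](C(F)(F)F)[C@@H:8]1F`, the beta-lactone. What is new on that side? Two bonds form: C8-C9 joins the two carbons, and C2-O4 joins the central carbon of the ketene to the oxygen of the aldehyde. And what is gone? The double bond C8-C2 drops to a single bond, and the double bond C9-O4 drops to a single bond as well. The ring of the beta-lactone has four atoms. C8 and C9 are drawn in the product as stereocentres.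

One set of geometries, optimised at B3LYP-D3(BJ)/def2-SVP, serves both levels; by reaction energy is meant the difference between the separate, relaxed molecules of the two sides; the comparison is of electronic energies in the gas phase. This step's reaction energy is -48.4 kcal/mol at M06-2X/def2-TZVP and -49.3 kcal/mol at ωB97M-V/def2-TZVP, a shift of -0.9 kcal/mol. In this class, with 383 steps counted, shifts run from -2.2 kcal/mol to -1.2 kcal/mol in eight cases of ten, with a median of -1.7 kcal/mol; this step, one of those counted, lies over that span. For a further step of this class, the reaction energy at ωB97M-V/def2-TZVP is estimated as the one at M06-2X/def2-TZVP less 1.7 kcal/mol, with a margin of 0.5 kcal/mol, as far as that span reaches from the median; the margin is on the shift between the two levels alone, not on how accurate either level is. On this step: -48.4 kcal/mol less 1.7 kcal/mol gives -50.1 kcal/mol, where ωB97M-V/def2-TZVP gives -49.3 kcal/mol; the difference, 0.8 kcal/mol, is outside the margin.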